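Student: Given `C[CH:5]=[N+:4]=[N-:1].CS(=O)(=O)[C:8](C)=[CH2:2]>>CS(=O)(=O)[C@:8]1(C)[C@H:5](C)[N:4]=[N:1][CH2:2]1`, what do the two forming bonds look like at the transition state, how high is the barrier, and how close does a forecast made from the structures alone come?

Tutor: The forecaster thought of the sulfonyl group on C8 at the first glance at these structures. That group should lower the acceptor orbital of the alkene, and the filled orbital of the diazo carbon end should then do the main work.

Before we follow that thought any further, let us read what is drawn. The step drawn here, read from left to right, is a 1,3-dipolar cycloaddition of a diazo compound to an alkene. Partner A is `C[CH:5]=[N+:4]=[N-:1]`, which bears N1, N4 and C5, and partner B is `[CH2:2]=[C:8](C)S(C)(=O)=O`, which bears C2 and C8. In partner A, C5 carries a methyl group and one hydrogen, and it is joined to N4, which is joined in turn to the end nitrogen N1. In partner B, C8 bears a methyl group and the methylsulfonyl group, and it is doubly bonded to the methylene end C2. Two bonds form, C5-C8 and N1-C2. C5-N4 drops to a single bond, and so does C8-C2. The product therefore has a ring of five atoms: C5, N4, N1, C2 and C8.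

Now back to the forecaster, who had exactly this much to go on. The forecaster reasoned that C5-C8 would form ahead of N1-C2. It thought the methyl group on C8 would keep the forming carbon-carbon bond somewhat long. It expected the carbon-nitrogen bond to stay longer still at the transition state.

The barrier came next in that line of thought. The forecaster reasoned that the methyl group on C5 would make the diazo compound a stronger nucleophile and bring the barrier down slightly. It thought the new quaternary centre at C8 would cost a little in return. The forecaster judged these two effects against each other to reach a single figure for the barrier in enthalpy.

One question remained, the position of the transition state on the path. The forecaster expected bond formation to be only partial at that point. It expected an early position from a strongly exothermic ring closure.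

With those thoughts on the table, let us go through the calculation one question at a time. It locates a saddle point with a single imaginary frequency of 395i cm-1. The path has a single stage.

Let us look at the two new contacts in that structure, one by one. The carbon-carbon contact appears as C5-C8 measuring 2.30 Å at the transition state. The forecast of 2.25 Å for C5-C8 turned out 0.05 Å too short, which counts as a hit. The carbon-nitrogen contact appears as N1-C2 measuring 2.14 Å. The forecast of 2.65 Å for N1-C2 turned out 0.51 Å too long. For comparison, the finished ring has C5-C8 measuring 1.56 Å at the product end of the path and N1-C2 measuring 1.48 Å.

Lengths alone leave open how far each bond has come, and for that we need a measure of bonding. The bond orders are of Wiberg's kind, in the IAO basis and the charges are IAO charges, at B3LYP-D3(BJ)/def2-SVP. The saddle point carries C5-C8 with a bond order of 0.34 at the transition state and N1-C2 with a bond order of 0.37. Beside these stand C5-N4 with a bond order of 1.29, C8-C2 with a bond order of 1.52 and N4-N1 with a bond order of 2.26. C5-C8 has made 34% of its change in bond order, and N1-C2 has made 36% of its change in bond order. The two forming bonds have made 35% of their change in bond order on average. The blind forecast that the transition state would be early holds: the transition state is early. At the transition state, N1-C2 and C5-C8 are about equally far along.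

Charge moves between the partners on the way to this point. Partner A has given up 0.16 e of charge at the transition state, and partner B has taken up 0.16 e of charge at the transition state. The orbitals of the separate molecules belong beside that charge: the gap from the HOMO of partner A to the LUMO of partner B at B3LYP-D3(BJ)/def2-SVP, 4.7 eV, is smaller than the gap from the HOMO of partner B to the LUMO of partner A at B3LYP-D3(BJ)/def2-SVP, 6.5 eV.

Next comes the energy. What follows is enthalpy at ωB97M-V/def2-TZVP on geometries from B3LYP-D3(BJ)/def2-SVP in the gas phase, with each barrier counted from the separated molecules, wherever nothing else is named. For the step as a whole, the calculation gives a -36.3 kcal/mol reaction energy at ωB97M-V/def2-TZVP//B3LYP-D3(BJ)/def2-SVP in the gas phase, in enthalpy, between the separate, relaxed molecules of the two sides.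

The climb can be taken apart into what each partner spends on changing shape and what the two gain from each other. The 18.7 kcal/mol of electronic energy to distort partner A, the 11.3 kcal/mol of electronic energy to distort partner B and the electronic interaction energy of -27.6 kcal/mol between them add up to the barrier of 2.4 kcal/mol in electronic energy above the separated molecules at B3LYP-D3(BJ)/def2-SVP in the gas phase. The electronic distortion energy of partner A at B3LYP-D3(BJ)/def2-SVP in the gas phase, 18.7 kcal/mol, is larger than that of partner B, 11.3 kcal/mol.

That leaves the height of the barrier in enthalpy, the last of your questions. Level after level on the same structures (the saddle point and the minima on both sides, from B3LYP-D3(BJ)/def2-SVP), the barrier in enthalpy above the separated molecules in the gas phase reads 3.3 kcal/mol at B3LYP-D3(BJ)/def2-SVP, 10.8 kcal/mol at M06-2X/def2-TZVP, 9.9 kcal/mol at ωB97X-D/6-311+G(d,p), 12.9 kcal/mol at ωB97X-D/def2-TZVP and 9.7 kcal/mol at ωB97M-V/def2-TZVP. The blind forecast of 12.5 kcal/mol for the barrier in enthalpy above the separated molecules at ωB97M-V/def2-TZVP//B3LYP-D3(BJ)/def2-SVP in the gas phase turned out 2.8 kcal/mol too high.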